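The trifluoromethyl member is drawn as `FC(F)(F)[C:2]1=[CH:8][C@H:4]2O[C@@H:9]1[CH:5]=[CH:7]2>>FC(F)(F)[C:2]#[CH:8].o1[cH:4][cH:7][cH:5][cH:9]1`, the 3,5-difluorophenyl member as `Fc1cc(F)cc([C:2]2=[CH:8][C@@H:4]3O[C@H:9]2[CH:5]=[CH:7]3)c1>>Fc1cc(F)cc([C:2]#[CH:8])c1.o1[cH:4][cH:7][cH:5][cH:9]1`.

The pair shown is made of two reactions of a single class: from left to right as drawn, a retro-Diels-Alder loss of an alkyne from a 7-oxanorbornadiene to a furan each time.

One group separates the two structures: the trifluoromethyl member has a trifluoromethyl group on C2, and the 3,5-difluorophenyl member has a 3,5-difluorophenyl group on the same atom. On the left-hand side of each reaction stands a single bicyclic molecule: a six-membered carbon ring of C2, C8, C4, C7, C5 and C9, with an oxygen bridge between C4 and C9. On the right-hand side stand two molecules, an alkyne and furan. The alkyne is made of C2 and C8 and carries the changed group. The furan ring holds C4, C7, C5, C9 and the bridging oxygen, and it is the same molecule in both members.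

For both members, the bonds C4-C8 and C9-C2 are gone on the right-hand side. C2-C8 rises from a double to a triple bond. C4-C7 rises to a double bond, as does C5-C9, and C7-C5 drops to a single bond.

The changed group therefore sits directly on an atom whose bonds change, on both sides of the reaction. In the trifluoromethyl member, the atom bound to C2 is the carbon of the group, with its three fluorine atoms further off. In the 3,5-difluorophenyl member, that atom is a carbon of the benzene ring, and the two fluorine atoms stand further off, on ring positions three and five counted from it.

The structures of reactants and products were optimised once, at B3LYP-D3(BJ)/def2-SVP, and both levels use them; the four reaction energies are electronic energies, computed for the gas phase; for both members the reaction energy is taken between the separate, relaxed molecules of the two sides, right-hand side less left-hand side; two reaction energies within 1.0 kcal/mol of each other are too close to call; otherwise the more negative one is named as the lower.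

The trifluoromethyl member has a reaction energy of 19.2 kcal/mol at B3LYP-D3(BJ)/def2-SVP, the 3,5-difluorophenyl member one of 13.0 kcal/mol; the two differ by 6.2 kcal/mol, with the 3,5-difluorophenyl member the lower.

At ωB97M-V/def2-TZVP the trifluoromethyl member shows a reaction energy of 21.4 kcal/mol, the 3,5-difluorophenyl member one of 14.9 kcal/mol; the two differ by 6.5 kcal/mol, with the 3,5-difluorophenyl member the lower.

The difference, the 3,5-difluorophenyl member's reaction energy less the trifluoromethyl member's, is itself a reaction energy: that of a formal exchange, the 3,5-difluorophenyl member's reaction run forwards and the trifluoromethyl member's run backwards.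

The step from B3LYP-D3(BJ)/def2-SVP to ωB97M-V/def2-TZVP changes the reaction energy of the trifluoromethyl member by +2.2 kcal/mol and that of the 3,5-difluorophenyl member by +1.9 kcal/mol; the difference reads -6.2 kcal/mol at B3LYP-D3(BJ)/def2-SVP and -6.5 kcal/mol at ωB97M-V/def2-TZVP and so changes by 0.3 kcal/mol.

For 202 pairs from 157 reactions of the class, a pair's difference changes by a median of 0.4 kcal/mol, against 1.8 kcal/mol for a reaction energy alone, both as sizes; in eight pairs out of ten the change is 1.2 kcal/mol or less; a lower member can be named at B3LYP-D3(BJ)/def2-SVP in 108 pairs: at ωB97M-V/def2-TZVP the same member is lower in 98, the other in none, and the call is too close in 10; this pair was itself counted.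

On a further pair from this class, no correction is applied: the difference at B3LYP-D3(BJ)/def2-SVP is taken over at ωB97M-V/def2-TZVP, and eight times out of ten that misses by 1.2 kcal/mol or less; in 98 of the 108 ranked pairs the lower member stays the same; for a single reaction energy the median shift is 1.8 kcal/mol, two times the difference's 0.4 kcal/mol or more; the 1.2 kcal/mol reflects how the differences scatter, not how accurate either level is.

This pair: a change of 0.3 kcal/mol in the difference, within the 1.2 kcal/mol that covers eight pairs in ten; and the 3,5-difluorophenyl member keeps the lower reaction energy from B3LYP-D3(BJ)/def2-SVP to ωB97M-V/def2-TZVP.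

How often such an estimate holds was counted on some computed cases of the class; for further cases it may hold less often.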